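I start with the drawing: `[c:5]1([n:4][n:6][c:8]([n:11][n:3]1)C)-c1ccc(C(=O)Nc2nc(O)c3c(n2)NC[C@@H](CN(C)C)N3)cc1.[CH:10]1CC[CH:1]=1>>[C@@H:10]12[C@@:8]3(C)[N:11]=[N:3][C@:5](c4ccc(C(Nc5nc6c(c(n5)O)N[C@H](CN(C)C)CN6)=O)cc4)([N:4]=[N:6]3)[C@H:1]2CC1`. I read the neighbours of the reacting atoms. The substrate carries a six-membered ring of four nitrogens and two carbons. C5 and C8 are the two carbons of that ring. C5 bears a benzene ring, and the carbon opposite on that benzene ring bears the amide. C8 bears a methyl group. Beyond the amide come the fused rings and the dimethylamino group. None of their atoms carries a label. The cyclobutene brings a four-membered ring. C1 and C10 are its alkene carbons. Each bears one hydrogen, and each is joined to a ring methylene. C1 and C10 carry the same groups. C5 and C8 carry different ones.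

Now the bonds. C5-C1 forms. C8-C10 forms. C1-C10 turns into a single bond. N4-C5, C5-N3, C8-N6 and C8-N11 each drop to a single bond. N6-N4 turns into a double bond, and so does N3-N11. As drawn, the step is a cycloaddition of an alkene to a tetrazine, as far as the bicycle that still holds nitrogen.

I set my questions down. Do the two new bonds reach the same stage at the transition state? Which partner gives electrons? How high does the barrier lie? Where does the step finish? OrbMol v2 (a neural network potential) produced coordinates and energies. The potential imitates ωB97M-V/def2-TZVPD. Energies and geometries both carry a correction from a small network taught on like steps at the potential's target DFT level.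

I take the lengths. The saddle point shows 2.19 Å for C5-C1 and 2.12 Å for C8-C10. The product has C5-C1 measuring 1.55 Å at the product end of the path and C8-C10 measuring 1.54 Å at the path's product end.

Next I want bond orders. GFN2-xTB gave both the charges and the Wiberg bond orders. For the new bonds I find C5-C1 with a bond order of 0.27 at the saddle point and C8-C10 with a bond order of 0.31. The alkene of the cyclobutene shows C1-C10 with a bond order of 1.52. Around C5 I find N4-C5 with a bond order of 1.23 and C5-N3 with a bond order of 1.24. Around C8 I find C8-N6 with a bond order of 1.22 and C8-N11 with a bond order of 1.23. Between the nitrogens I find N6-N4 with a bond order of 1.54 and N3-N11 with a bond order of 1.53.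

Now the electrons. Which way does charge go between the partners? The cyclobutene has given up electron density at the saddle point, and the substrate has taken up electron density at the transition state.

That leaves the energies: numbers mean gas-phase electronic energy, counted from the partners' complex. How high is the step? The computation finds a 14.9 kcal/mol barrier. Where does it finish? The product side comes out with a reaction energy of -23.0 kcal/mol from the first minimum to the last. The start is one located arrangement of the partners, in one conformer, which need not be the lowest.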